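Which bonds change in this step, between which atoms, and what sits at those atoms? Read off the drawing `Clc1cccc([N:2]=[N+:8]=[N-:1])c1.C[C:9](C)=[CH2:7]>>C[C:9]1(C)[N:1]=[N:8][N:2](c2cccc(Cl)c2)[CH2:7]1`, a chlorophenyl ring sits on N2 and two methyl groups sit on C9. As drawn, from left to right, this step is a 1,3-dipolar cycloaddition of an azide to an alkene. The azide `Clc1cccc([N:2]=[N+:8]=[N-:1])c1` is a chain of three nitrogens: N2 at the aryl end, N8 in the middle with a formal positive charge, and N1 at the free end with a formal negative charge. The chlorine stands meta to N2 on the aryl ring. The alkene `C[C:9](C)=[CH2:7]` has a methylene end, C7, with two hydrogens, and at its other end C9, which bears no hydrogen. In the product `C[C:9]1(C)[N:1]=[N:8][N:2](c2cccc(Cl)c2)[CH2:7]1`, N2-C7 forms and N1-C9 forms, and these two new bonds close a five-membered ring of C9, N1, N8, N2 and C7. N1 and N8 are joined by a double bond in the product, where all atoms are formally neutral. N2-N8 drops to a single bond, and C7-C9 drops to a single bond. All barriers rest on electronic energies from B3LYP-D3(BJ)/def2-SVP; a barrier is counted from the separated molecules; the structures are the gas-phase ones throughout, and a solvent model is laid on them in single-point calculations. This step's barrier stands at 15.9 kcal/mol in a conductor-like polarizable continuum model of acetonitrile and at 14.4 kcal/mol in the SMD (solvation model based on density) continuum model of acetonitrile; that makes a shift of -1.5 kcal/mol. Looking at all 647 counted steps of this class, the shift of the barrier has -1.4 kcal/mol as its median and -1.7 kcal/mol to -1.0 kcal/mol as the span of eight in ten; this step belongs to those counted and lies within that span. If a further step of this class is in question, take 1.4 kcal/mol off the value in the conductor-like model of acetonitrile, and the result estimates that step's barrier in the SMD model of acetonitrile, the margin being 0.4 kcal/mol, the farthest that the span runs from its median; that margin is on the change of model alone. Taking this step as the case, 15.9 kcal/mol less 1.4 kcal/mol is 14.5 kcal/mol, while the SMD model of acetonitrile gives 14.4 kcal/mol; the two lie 0.1 kcal/mol apart, inside the margin; the barrier in the conductor-like model of acetonitrile, left as it is, lies 1.5 kcal/mol from the value computed in the SMD model of acetonitrile.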